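`C[C:9](=[NH:8])[O:4][CH2:6]/[CH:7]=[CH:3]/c1cccc([N+](=O)[O-])c1`

N8-C3 has to be made and O4-C6 has to be broken, and that is where I start. I write the step out: `C[C:9](=[NH:8])[O:4][CH2:6]/[CH:7]=[CH:3]/c1cccc([N+](=O)[O-])c1>>C[C:9]([NH:8][C@@H:3](c1cccc([N+](=O)[O-])c1)[CH:7]=[CH2:6])=[O:4]`. The step drawn here, read from left to right, is a [3,3]-sigmatropic rearrangement of an allylic imidate to an amide (the Overman type).

I read the left side atom by atom. C9 carries a methyl group, a double bond to N8 and a single bond to O4. O4 is bonded to C6, a methylene carbon. C6 is bonded to C7, and C7 is double-bonded to C3. C3 carries a benzene ring, and that ring has a nitro group in the meta position. N8 carries one hydrogen and has no bond to C3 on this side.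

Now the right side. N8-C3 is the new bond and O4-C6 is lost. C9-O4 rises to a double bond and N8-C9 drops to a single bond. C6-C7 rises to a double bond and C7-C3 drops to a single bond. I now have an amide on C3, and a vinyl group on C3 as well. C3 carries four different groups: hydrogen, N8, C7 and the benzene ring. So C3 is a stereocentre.

At the transition state N8, C9, O4, C6, C7 and C3 form a ring of six atoms, and the calculation finds it a chair.

I fix my terms now. Here the level is B3LYP-D3(BJ)/def2-SVP in the gas phase, energies are told in electronic energy and a barrier is measured from the minimum at the reactant end of the path, save where something else is named. By bond order is meant the Wiberg bond order in the IAO basis, by charge the IAO charge.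

Where does the transition state lie, and where do N8-C3 and O4-C6 stand there? At 44% of the stretch of the path in which the bonds change, the electronic energy at B3LYP-D3(BJ)/def2-SVP in the gas phase is 37.3 kcal/mol above the minimum at the reactant end of the path, with N8-C3 at 2.15 Å (bond order 0.33), O4-C6 at 1.98 Å (0.37).

How high is that point as a barrier? The calculation gives a barrier of 37.3 kcal/mol above the minimum at the reactant end of the path, in electronic energy at B3LYP-D3(BJ)/def2-SVP in the gas phase. Beside it stands a barrier of 41.5 kcal/mol above the minimum at the reactant end of the path, in electronic energy at ωB97M-V/def2-TZVP//B3LYP-D3(BJ)/def2-SVP in the gas phase.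

Is this transition state early, central or late? Early or late is judged here by the bond orders: on average the two forming and breaking bonds have come 47% of their way at the transition state (early under 40%, late over 60%), which makes it central; the place on the way, in per cent of the stretch, is a second measure.

I commit to the shape of the path as well. The path runs in one stage.

Where do N8-C3 and O4-C6 stand beyond the saddle point? At 76% of the stretch of the path in which the bonds change, the electronic energy at B3LYP-D3(BJ)/def2-SVP in the gas phase is 27.2 kcal/mol above the minimum at the reactant end of the path, with N8-C3 at 1.83 Å (bond order 0.71), O4-C6 at 2.24 Å (0.10).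

The path goes on beyond the point at 76% of that stretch: the energy there is still 39.0 kcal/mol above the minimum at the product end of the path. The step comes out with a reaction energy of -11.8 kcal/mol between the minima at the two ends of the path, in electronic energy at B3LYP-D3(BJ)/def2-SVP in the gas phase.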